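In `CC[S@@:3](=O)c1ccccc1Cl.C[C:8](=[O:4])[O:6][OH:9]>>CC[S@@:3](=O)(c1ccccc1Cl)=[O:9].C[C:8]([OH:4])=[O:6]`, two bonds have to be made, S3-O9 and H9-O4, and two have to be broken, O9-H9 and O9-O6. As drawn, from left to right, this step is an oxidation of a sulfoxide to a sulfone by a peracid. The barrier is computed for the neutral sulfoxide and the neutral peracid in the gas phase, so it gives no rate, and this step alone does not show how a sulfoxide compares with its sulfide. The sulfoxide `CC[S@@:3](=O)c1ccccc1Cl` has S3 bonded to three groups: an ethyl group, a doubly bonded oxygen, and a benzene ring that bears chlorine on the ring carbon next to the one attached to S3. The peracid `C[C:8](=[O:4])[O:6][OH:9]` is peracetic acid. Its C8 carries a methyl group, a double bond to O4 and a single bond to O6; O6 is joined to O9, and O9 bears H9. O4 and O9 are linked through C8 and O6, within one molecule. The two reactants are separate molecules, and S3-O9 is the one new bond that joins an atom of the sulfoxide to an atom of the peracid. O9 gives up both of its bonds in the peracid, the one to O6 and the one to H9, and ends on S3. H9 ends on O4. In the part that remains of the peracid, C8-O4 drops to a single bond and O6-C8 rises to a double bond. The former carbonyl oxygen O4 is now a hydroxyl oxygen, and O6 is the new carbonyl oxygen. The products are the sulfone `CC[S:3](=O)(=[O:9])c1ccccc1Cl`, in which S3 bears two doubly bonded oxygens, O9 being the new one, and acetic acid `CC(=O)O`. Counted from the separated molecules: electronic energies, gas phase, geometries from B3LYP-D3(BJ)/def2-SVP throughout. This step's barrier reads 9.6 kcal/mol at B3LYP-D3(BJ)/def2-SVP and 20.7 kcal/mol at ωB97M-V/def2-TZVP, a move by +11.1 kcal/mol. The class's own record, 44 steps computed alike: a median move of +11.9 kcal/mol, eight of ten from +11.0 kcal/mol to +13.0 kcal/mol: this step lies inside that span. Take the barrier at B3LYP-D3(BJ)/def2-SVP of a next step computed alike and add the median of its class; the barrier at ωB97M-V/def2-TZVP should lie within 1.1 kcal/mol of that: the sum lay that near in eight of ten or more of the steps counted. For this step the sum of 9.6 kcal/mol and the median is 21.5 kcal/mol; the barrier at ωB97M-V/def2-TZVP is 20.7 kcal/mol, 0.8 kcal/mol away, within the allowance; without the median the distance is 11.1 kcal/mol. This step is one of the 44 steps counted.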